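On seeing `C[O:6][CH:9](C)[O:5][NH2:2]` beside its two products, the forecaster thought of an elimination that should release methanol. The drawn structures fix the bookkeeping. The amino nitrogen N2 carries H2 and is bonded to O5. O5 is bonded to the carbon C9, which also bears a methyl group and the methoxy oxygen O6. In the step N2-H2 breaks, O6-H2 forms and C9-O6 breaks. The hydrogen leaves with the methoxy group as `CO`, and what remains is `[H]/[N:2]=[O+:5]/[CH-:9]C`, drawn with a double bond between N2 and O5, a positive formal charge on O5 and a negative formal charge on C9.

The forecaster mistook C9 for a negatively charged carbon supported only by a methyl group, though the charge lies beside the positive O5 and is shared with N2 by resonance, and reasoned that such a carbon would be a poor place for the molecule to rest. It reasoned that the remaining fragment should therefore lie high above the starting molecule. The forecaster inferred that the transition state would resemble the product. In the forecaster's view the carbon-oxygen bond to the leaving group would have to be stretched nearly to its end before the carbon could accept its charge. It thought that the hydrogen should by then have largely migrated to the methoxy oxygen, so that the departing fragment would already look like an alcohol. The hydrogen was therefore expected to stand closer to O6 than to N2 at the saddle point, and the new bond was expected to be only somewhat longer than in free methanol. The forecaster argued that the cost of the product and of a cleavage that would leave what it mistook for an unsupported charge on carbon should both appear in the barrier. It guessed a high barrier and a late transition state.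

The geometry comes first. At the saddle point the reacting atoms H2, O6, C9, O5 and N2 form a ring of five atoms. The bond to be made can be followed between two points of the path: the optimised structures have O6-H2 measuring 1.14 Å at the transition state, against O6-H2 measuring 0.99 Å at the product end of the path. On this distance, the blind forecast of 1.20 Å for O6-H2 at the transition state was 0.06 Å too long, which counts as a hit. The bond that gives up the hydrogen starts with N2-H2 measuring 1.02 Å at the reactant end of the path, and the saddle point shows N2-H2 measuring 1.42 Å at the transition state. The forecast of 1.35 Å for N2-H2 was 0.07 Å too short, which counts as a hit. The third bond, between the carbon and the leaving oxygen, goes from C9-O6 measuring 1.40 Å at the reactant end of the path to C9-O6 measuring 2.11 Å at the transition state.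

Lengths of bonds of different kinds are awkward to set side by side, and bond orders give a common scale. For what comes next, the bond orders are of Wiberg's kind, in the IAO basis and the charges are IAO charges, at B3LYP-D3(BJ)/def2-SVP. On that scale the saddle point has an O6-H2 bond order of 0.51 at the transition state and an N2-H2 bond order of 0.39. For the carbon-oxygen cleavage, the bond order of C9-O6 at the transition state, 0.29, is smaller than that of N2-H2, 0.39. The neighbouring bond inside the ring responds too, with a C9-O5 bond order of 1.40 at the transition state. Expressed as progress, O6-H2 stands at 69% of its change in bond order, N2-H2 stands at 68% of its change in bond order and C9-O6 stands at 71% of its change in bond order. The calculation adds that at the transition state, O6-H2, C9-O6 and N2-H2 are about equally far along, with a synchronicity of 0.99 at the transition state. As to the course of the hydrogen transfer, along the path O6-H2 and N2-H2 change together, and the path has a single stage. The charges can be read atom by atom. The leaving oxygen carries -0.39 e on O6 at the reactant end of the path and -0.51 e on O6 at the transition state. The nitrogen has -0.38 e on N2 at the reactant end of the path and -0.50 e on N2 at the transition state. Regarding the place of the saddle point along the path, the blind forecast that the transition state would be late holds: the transition state is late.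

What remains is the energy. By convention, the level is ωB97M-V/def2-TZVP//B3LYP-D3(BJ)/def2-SVP in the gas phase and the energies are given in electronic energy, unless something else is named; a barrier is counted from the minimum at the reactant end of the path. Between its two ends the step has a reaction energy in electronic energy between the minima at the two ends of the path at ωB97M-V/def2-TZVP//B3LYP-D3(BJ)/def2-SVP in the gas phase that comes to 48.8 kcal/mol. The climb to the five-atom ring comes out as a 59.9 kcal/mol barrier in electronic energy above the minimum at the reactant end of the path at ωB97M-V/def2-TZVP//B3LYP-D3(BJ)/def2-SVP in the gas phase. For this height, the blind forecast of 55.0 kcal/mol for the barrier in electronic energy above the minimum at the reactant end of the path at ωB97M-V/def2-TZVP//B3LYP-D3(BJ)/def2-SVP in the gas phase was 4.9 kcal/mol too low.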